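`C=[C:5]1[CH-:6][C@@H:2](C)[N@+:7]1(C)N`

Start with the groups on the reacting atoms: C2 carries a methyl group, N7 carries a methyl group and an amino group, and C5 carries a methylene group joined to it by a double bond, all in `C=[C:5]1[CH-:6][C@@H:2](C)[N@+:7]1(C)N>>C=[C:5](/[CH:6]=[CH:2]/C)[N:7](C)N`. The steps of one class all share one pattern of changing bonds between the same elements; in this step a carbon-nitrogen bond breaks and a carbon-carbon single bond becomes a double bond; the members are steps that start from one molecule, taken from a public data set and computed anew. In the steps of one class the same bonds change and the same ones share an atom; the members have at most 10 non-hydrogen atoms.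

What kind of molecule do you have on the left? It is a four-membered ring of C5, C6, C2 and N7, and it carries two formal charges: a positive one on N7 and a negative one on C6, which bears one hydrogen. C2 also bears one hydrogen, and both C2 and N7 are drawn as stereocentres. C5 has no hydrogen of its own. Which ring bond goes? N7-C2 breaks, and the ring opens. C6-C2 rises to a double bond. What do you have on the right? You have an open chain with both formal charges gone and a new double bond, drawn trans, in which C6 and C2 each bear one hydrogen and C2 keeps its methyl group as the chain end. N7 is now neutral, with three single bonds.

Barriers from the minimum at the reactant end of the path, in electronic energy, in the gas phase, on geometries optimised at B3LYP-D3(BJ)/def2-SVP. At M06-2X/def2-TZVP this step's barrier is 9.7 kcal/mol, at ωB97M-V/def2-TZVP 9.1 kcal/mol: a move by -0.6 kcal/mol. The class's own record, 87 steps computed alike: a median move of -0.9 kcal/mol, eight of ten from -1.5 kcal/mol to -0.3 kcal/mol: this step lies inside that span. The barrier at ωB97M-V/def2-TZVP of a next step computed alike is estimated by its barrier at M06-2X/def2-TZVP with the class's median added, give or take 0.6 kcal/mol: it held in eight of ten or more of these steps. This step itself: 9.7 kcal/mol at M06-2X/def2-TZVP against 9.1 kcal/mol at ωB97M-V/def2-TZVP, 0.6 kcal/mol apart; with the median added 8.8 kcal/mol, 0.3 kcal/mol apart: within the allowance. This step belongs to the 87 steps counted.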